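What the forecaster could see was the pair of structures, the bonds that change, the level and the medium; what it could not see was any number from the calculation. The reaction as drawn is `COc1ccc([CH:8]=[N+:2]=[N-:9])cc1.c1coc([C:5]#[CH:1])n1>>COc1ccc([C@@H:8]2[N:2]=[N:9][CH:1]=[C:5]2c2ncco2)cc1`. The step drawn here, read from left to right, is a 1,3-dipolar cycloaddition of a diazo compound to an alkyne. Partner A is `COc1ccc([CH:8]=[N+:2]=[N-:9])cc1`, which bears N2, C8 and N9, and partner B is `[CH:1]#[C:5]c1ncco1`, which bears C1 and C5. Two bonds form, C8-C5 and N9-C1. C8 and N9 are the two ends of the diazo unit, with N2 between them. C5 and C1 are the two carbons of the triple bond, and C5 bears the oxazole ring. C8 carries the para-methoxyphenyl group and one hydrogen. The product holds a five-membered ring with two adjacent nitrogen atoms.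

The forecaster reasoned that C8 would be the nucleophilic end of the dipole. It thought that the para-methoxyphenyl group would raise the donor character of that carbon. It argued that the oxazole ring would withdraw electron density from the triple bond. It expected C8 to seek the terminal carbon C1, where a developing negative charge could spread onto the oxazole ring. The forecaster judged the pairing of C8 with C5 and of N9 with C1 to be electronically mismatched. It also expected the aryl group on C8 to come close to the oxazole ring on C5. It reasoned that these two features would make for a higher barrier than the opposite pairing would have. The forecaster thought that bringing two molecules together would add an entropic cost to the free-energy barrier. For the geometry, it expected the C8-C5 contact to trail the N9-C1 contact slightly, and it pictured the carbon-carbon distance as the longer of the two. It pictured both forming bonds as still long and the ring as partly built, and it concluded that the transition state would sit centrally between reactants and product.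

The calculation now takes over. Unless the sentence names something else, read every energy as free energy (low modes after Grimme, 1 M) at ωB97M-V/def2-TZVP on geometries from B3LYP-D3(BJ)/def2-SVP in the gas phase and every barrier as measured from the separated molecules. The path runs in one stage. The electronic energy of the saddle point can be divided into the cost of distorting each partner and the interaction between them. The 15.2 kcal/mol of electronic energy to distort partner A, the 10.0 kcal/mol of electronic energy to distort partner B and the electronic interaction energy of -18.6 kcal/mol between them add up to the barrier of 6.6 kcal/mol in electronic energy above the separated molecules at B3LYP-D3(BJ)/def2-SVP in the gas phase. Within that account, the electronic distortion energy of partner A at B3LYP-D3(BJ)/def2-SVP in the gas phase, 15.2 kcal/mol, is larger than that of partner B, 10.0 kcal/mol. On the orbital side, the gap from the HOMO of partner B to the LUMO of partner A at B3LYP-D3(BJ)/def2-SVP, 5.3 eV, is larger than the gap from the HOMO of partner A to the LUMO of partner B at B3LYP-D3(BJ)/def2-SVP, 3.9 eV. In free energy the step has a barrier that comes to 23.0 kcal/mol in free energy (low modes after Grimme, 1 M) above the separated molecules at ωB97M-V/def2-TZVP//B3LYP-D3(BJ)/def2-SVP in the gas phase. The blind forecast of 25.0 kcal/mol for the barrier in free energy (low modes after Grimme, 1 M) above the separated molecules at ωB97M-V/def2-TZVP//B3LYP-D3(BJ)/def2-SVP in the gas phase came out 2.0 kcal/mol too high, which counts as a hit. The step as a whole carries a reaction energy of -41.5 kcal/mol in free energy (low modes after Grimme, 1 M) between the separate, relaxed molecules of the two sides at ωB97M-V/def2-TZVP//B3LYP-D3(BJ)/def2-SVP in the gas phase.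

The geometry of the saddle point comes next. The optimised structure has C8-C5 measuring 2.27 Å at the transition state. The forecast of 2.35 Å for C8-C5 came out 0.08 Å too long, which counts as a hit. The same structure has N9-C1 measuring 2.27 Å. The forecast of 2.25 Å for N9-C1 came out 0.02 Å too short, which counts as a hit. For comparison, the path ends with C8-C5 measuring 1.51 Å at the product end of the path and N9-C1 measuring 1.42 Å.

How far these bonds have come is a matter of bond order, and by bond order is meant the Wiberg bond order in the IAO basis, by charge the IAO charge, at B3LYP-D3(BJ)/def2-SVP. The bond order of C8-C5 at the transition state, 0.27, and that of N9-C1, 0.27, are about the same. Among the bonds inherited from the two reactants, the saddle point has a bond order of 1.29 for C8-N2 at the transition state, a bond order of 2.48 for C5-C1 and a bond order of 2.28 for N2-N9. C8-C5 has covered 27% of the way to its product bond order, and N9-C1 has covered 24% of the way to its product bond order. On average the two forming bonds stand at 25% of their change in bond order. The two forming bonds have a synchronicity of 0.95 at the transition state. The blind forecast that the transition state would be central does not hold: the saddle point is early.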